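`C[Si](C)(C)[C@@H:5]1[C:8](=O)[CH:9]=[C:2]1c1ccoc1`

The four-membered ring holds four reacting carbons: C5 carries a trimethylsilyl group and one hydrogen, C8 is the carbonyl carbon, C9 carries one hydrogen, and C2 carries a furan ring and is joined to C9 by the ring double bond. The step runs as `C[Si](C)(C)[C@@H:5]1[C:8](=O)[CH:9]=[C:2]1c1ccoc1>>C[Si](C)(C)/[CH:5]=[C:2](\c1ccoc1)[CH:9]=[C:8]=O`. The step drawn here, read from left to right, is an electrocyclic ring opening of a cyclobutenone to a vinylketene. In the same step C8-C5 breaks, C8-C9 rises to a double bond, C2-C5 rises to a double bond and C9-C2 drops to a single bond, which leaves C8 as the central carbon of the ketene.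

The forecaster reasoned that the silyl group on C5 would rotate outward during the opening. It expected the furan ring on C2 to gain conjugation with the new double bond. It reasoned that both effects would bring the barrier below that of the parent ring. The forecaster judged that opening the four-membered ring would release energy, and that the lost C8-C5 bond and the new ketene would largely offset that gain. The forecaster expected the open form to lie marginally above the ring in electronic energy.

What follows is electronic energy at ωB97M-V/def2-TZVP on geometries from B3LYP-D3(BJ)/def2-SVP in the gas phase wherever nothing else is named, with each barrier counted from the reactant at its lowest located minimum. The ring opening faces a barrier of 28.4 kcal/mol in electronic energy above the reactant at its lowest located minimum at ωB97M-V/def2-TZVP//B3LYP-D3(BJ)/def2-SVP in the gas phase. As to the height of this climb, the blind forecast of 27.0 kcal/mol for the barrier in electronic energy above the reactant at its lowest located minimum at ωB97M-V/def2-TZVP//B3LYP-D3(BJ)/def2-SVP in the gas phase came out 1.4 kcal/mol too low, which counts as a hit.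

Next on the ladder of energies comes a barrier of 26.8 kcal/mol in electronic energy with zero-point energy above the reactant at its lowest located minimum at ωB97M-V/def2-TZVP//B3LYP-D3(BJ)/def2-SVP in the gas phase. Passing to enthalpy, one reaches a barrier of 26.9 kcal/mol in enthalpy above the reactant at its lowest located minimum at ωB97M-V/def2-TZVP//B3LYP-D3(BJ)/def2-SVP in the gas phase. The move to free energy yields a barrier of 26.5 kcal/mol in free energy (harmonic, 1 atm) above the reactant at its lowest located minimum at ωB97M-V/def2-TZVP//B3LYP-D3(BJ)/def2-SVP in the gas phase. The treatment of low modes after Grimme gives each vibration an entropy between that of a harmonic oscillator and that of a free rotor, closer to the rotor the softer the vibration, while zero-point energy and enthalpy stay harmonic. With this treatment the opening has a barrier of 26.6 kcal/mol in free energy (low modes after Grimme, 1 atm) above the reactant at its lowest located minimum at ωB97M-V/def2-TZVP//B3LYP-D3(BJ)/def2-SVP in the gas phase. A change of standard state brings a barrier of 26.5 kcal/mol in free energy (harmonic, 1 M) above the reactant at its lowest located minimum at ωB97M-V/def2-TZVP//B3LYP-D3(BJ)/def2-SVP in the gas phase. The same change under the low-mode treatment brings a barrier of 26.6 kcal/mol in free energy (low modes after Grimme, 1 M) above the reactant at its lowest located minimum at ωB97M-V/def2-TZVP//B3LYP-D3(BJ)/def2-SVP in the gas phase.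

The path ends at the vinylketene. The opening carries a 4.4 kcal/mol reaction energy in electronic energy between the minima at the two ends of the path at ωB97M-V/def2-TZVP//B3LYP-D3(BJ)/def2-SVP in the gas phase. The path also shows a 3.6 kcal/mol reaction energy in electronic energy between the minima at the two ends of the path at B3LYP-D3(BJ)/def2-SVP in the gas phase. The two sides have a 3.2 kcal/mol reaction energy in electronic energy between the separate, relaxed molecules of the two sides at ωB97M-V/def2-TZVP//B3LYP-D3(BJ)/def2-SVP in the gas phase. The blind forecast of 2.0 kcal/mol for the reaction energy in electronic energy between the separate, relaxed molecules of the two sides at ωB97M-V/def2-TZVP//B3LYP-D3(BJ)/def2-SVP in the gas phase came out 1.2 kcal/mol too low, which counts as a hit.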